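Read the reactant `[H]/N=[CH:9]\[C:3](C)(C)[C:7](C)=O` from the middle outward. C3 is a quaternary carbon. It bears two methyl groups, the acetyl carbon C7 and the imine carbon C9. C9 holds a double bond to nitrogen and the hydrogen H9. C7 carries its own methyl group and the carbonyl oxygen.

Which bonds have to change? The products are `C[C:3](C)=[C:9]=N` and `C[CH:7]=O`. C3-C7 breaks and C9-H9 breaks, while C7-H9 forms. C3-C9 rises to a double bond. At the saddle point the atoms C3, C9, H9 and C7 make up a ring of four atoms.

What would one expect from the structures alone? The forecaster reasoned that a four-centre elimination is electronically unfavourable and that the barrier should be high. It reasoned that the acetyl group is a fair leaving fragment and that the two methyl groups on C3 should help the developing double bond. The forecaster thought that the bond between C3 and C7 is the weaker and more polarisable one, so it should stretch substantially. In the forecaster's view the acetyl carbon would have to swing away from C3 toward H9 to accept the hydrogen. The strong bond from C9 to H9 was expected to be stretched only moderately. The forecaster concluded that the carbon-carbon cleavage would be further along than the loss of the hydrogen from C9.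

Bond orders (Wiberg, IAO basis) and IAO charges are ours, at B3LYP-D3(BJ)/def2-SVP on the geometries of the RGD1 data set. The saddle point and the energies are that set's own: electronic energies at B3LYP-D3/TZVP in the gas phase, each side as the set optimised it, each molecule on its own. The set assigned the saddle point to this reaction with a trained classifier, and it reports no path followed from it at a DFT level.

How long are the three bonds in the ring? The optimised saddle point has 1.25 Å for C7-H9 and 1.77 Å for C9-H9 and 1.68 Å for C3-C7 at the transition state. On the bond from the imine carbon to its hydrogen: the forecast of 1.30 Å for C9-H9 was 0.47 Å too short. The forecast of 2.20 Å for C3-C7 was 0.52 Å too long.

How far has each bond come? In terms of bond order, C9-H9 has made 79% of its change in bond order, and C3-C7 has made 21% of its change in bond order. For the new bond to the acetyl carbon, C7-H9 has made 71% of its change in bond order. Now the two breaking bonds side by side. The blind forecast that C3-C7 would be further along than C9-H9 at the transition state does not hold: at the transition state, C9-H9 is further along than C3-C7.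

Where does the saddle point stand between the two sides? On average the three forming and breaking bonds stand at 57% of their change in bond order at the transition state, and the transition state is central.

How high is the climb? The calculation finds a 78.7 kcal/mol barrier above the reactant. As to that height, the blind forecast of 86.0 kcal/mol for the barrier was 7.3 kcal/mol too high.

How do the two sides compare? The fragmentation comes with a 27.4 kcal/mol reaction energy. The way back from acetaldehyde and its partner has a 51.3 kcal/mol reverse barrier above the separate products.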